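`CCOC(=O)/[CH:5]=[CH:6]/[O:7][CH2:3][C:9]#[CH:2]>>CCOC(=O)[C@H:5]([CH:2]=[C:9]=[CH2:3])[CH:6]=[O:7]`

`CC(C)(C)O/[CH:5]=[CH:6]/[O:7][CH2:3][C:9]#[CH:2]>>CC(C)(C)O[C@H:5]([CH:2]=[C:9]=[CH2:3])[CH:6]=[O:7]`

Read from left to right, both reactions drawn here are of one class: each is a propargyl Claisen-type [3,3]-sigmatropic rearrangement to an allene.

A single group separates the two structures: the ethoxycarbonyl member has an ethoxycarbonyl group on C5, and the tert-butoxy member has a tert-butoxy group on that atom. The ethoxycarbonyl group is attached through its carbonyl carbon, the tert-butoxy group through its oxygen. The rest of the two reactants is the same. Each reactant is an ether: O7 links C6, one end of the carbon-carbon double bond C5-C6, to the methylene carbon C3. C3 is bonded to C9, and a triple bond joins C9 to the terminal carbon C2. In both reactions C5-C2 forms and O7-C3 breaks, and the reacting atoms form a ring of six atoms at the transition state. As drawn, C6-O7 rises to a double bond, C5-C6 drops to a single bond, C3-C9 rises to a double bond, and C9-C2 drops to a double bond. The changed group therefore stands directly on a reacting atom, C5, which gains the new bond. Each product is an aldehyde, with C6 as its carbonyl carbon and O7 as its oxygen. In each product, C5 is a stereocentre that bears a hydrogen, the aldehyde carbon, the changed group and an allene chain running through C2, C9 and C3.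

One set of geometries, from B3LYP-D3(BJ)/def2-SVP, serves both levels; a barrier means, for both members, the height above the reactant at its lowest located minimum; which barrier is the lower is said only for gaps over 1.0 kcal/mol; every barrier below is an electronic energy in the gas phase.

The ethoxycarbonyl member's barrier stands at 32.6 kcal/mol and the tert-butoxy member's at 26.0 kcal/mol at B3LYP/def2-SVP, a gap of 6.6 kcal/mol with the tert-butoxy member as the lower.

At B3LYP-D3(BJ)/def2-SVP the barrier is 30.2 kcal/mol for the ethoxycarbonyl member and 23.1 kcal/mol for the tert-butoxy member: the two lie 7.1 kcal/mol apart, and the tert-butoxy member has the lower barrier.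

The ethoxycarbonyl member's barrier moves by -2.4 kcal/mol from B3LYP/def2-SVP to B3LYP-D3(BJ)/def2-SVP, the tert-butoxy member's by -2.9 kcal/mol; the gap, the tert-butoxy member's barrier less the ethoxycarbonyl member's, goes from -6.6 kcal/mol to -7.1 kcal/mol: a move of 0.5 kcal/mol.

Taking the counted pairs of the class together, 79 pairs of 54 reactions, a gap moves by 0.6 kcal/mol in the median where a barrier moves by 2.8 kcal/mol (sizes alone), and by 0.9 kcal/mol or less in eight pairs of ten; the order that is called at B3LYP/def2-SVP, in 65 pairs, stands at B3LYP-D3(BJ)/def2-SVP in 59, is turned round in none and is too close to call in 6; this pair is one of those counted.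

Turning to a further pair of the class, take the gap at B3LYP/def2-SVP as the estimate of the gap at B3LYP-D3(BJ)/def2-SVP, usually to within 0.9 kcal/mol; the barriers themselves move at least twice as far: 2.8 kcal/mol in the median against 0.6 kcal/mol; none of these numbers says how accurate either level is.

With 0.5 kcal/mol, the move of this pair's gap lies within the 0.9 kcal/mol that eight of ten keep; the pair's order holds: the tert-butoxy member has the lower barrier at B3LYP/def2-SVP and at B3LYP-D3(BJ)/def2-SVP.

How often such an estimate holds was counted on some computed cases of the class; for further cases it may hold less often.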